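`COc1cccc(/[CH:6]=[S+:5]/[O-:4])c1.C[C:1]#[C:3]Br>>COc1cccc([C@H:6]2[S:5][O:4][C:3](Br)=[C:1]2C)c1`

`CC(C)/[CH:6]=[S+:5]/[O-:4].C[C:1]#[C:3]Br>>CC(C)[C@@H:6]1[S:5][O:4][C:3](Br)=[C:1]1C`

Each of the two reactions drawn here, read from left to right, is a 1,3-dipolar cycloaddition of a sulfine (a thiocarbonyl oxide) to an alkyne.

The alkyne partner stays the same in the 3-methoxyphenyl member and the isopropyl member: a short alkyne with its triple bond between C1 and C3, a methyl group on C1 and a bromine atom on C3. The sulfine core also stays the same. C6 carries one hydrogen and is double-bonded to S5, and S5 is bonded to O4; the drawing puts a plus charge on S5 and a minus charge on O4. The chain of C6, S5 and O4 is the three-atom unit that adds across the alkyne.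

In both reactions two new bonds form: C6-C1 and O4-C3. C6-S5 drops to a single bond. C1-C3, a triple bond in the alkyne, is a double bond in the product. Every atom of the two starting molecules stays in the product.

The one change is the group on C6, and C6 gains a bond, placing that group directly on a reacting atom. In the 3-methoxyphenyl member it is a benzene ring joined to C6 through a ring carbon, with a methoxy group meta to that joint. In the isopropyl member it is a branched three-carbon group joined to C6 through its middle carbon.

Each product is a five-membered ring of C6, S5, O4, C3 and C1. C3 carries the bromine and O4, C1 carries the methyl group, and C6 is a stereocentre bearing hydrogen and the varied group.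

A gap is called only where it is larger than 1.0 kcal/mol; either member's barrier starts from the separated molecules; no structure is optimised anew for either level: the geometries are those of B3LYP-D3(BJ)/def2-SVP; the barriers are given in electronic energy, in the gas phase.

At M06-2X/def2-TZVP the calculation gives 22.1 kcal/mol for the 3-methoxyphenyl member and 24.8 kcal/mol for the isopropyl member; between the two lies a gap of 2.7 kcal/mol, the 3-methoxyphenyl member being the lower.

The 3-methoxyphenyl member comes to a barrier of 20.8 kcal/mol at ωB97M-V/def2-TZVP, the isopropyl member to one of 24.1 kcal/mol; the gap is 3.3 kcal/mol, and the lower barrier is the 3-methoxyphenyl member's.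

Going from M06-2X/def2-TZVP to ωB97M-V/def2-TZVP, the barrier of the 3-methoxyphenyl member moves by -1.3 kcal/mol, that of the isopropyl member by -0.7 kcal/mol; taken as the isopropyl member's barrier less the 3-methoxyphenyl member's, the gap is +2.7 kcal/mol at M06-2X/def2-TZVP and +3.3 kcal/mol at ωB97M-V/def2-TZVP, a move of 0.6 kcal/mol.

Across 566 counted pairs of 461 reactions in this class, a barrier's move has a median size of 0.6 kcal/mol, a gap's move one of 0.2 kcal/mol, and eight of ten gaps move by no more than 0.5 kcal/mol; 259 of the pairs have a gap that is called at M06-2X/def2-TZVP: at ωB97M-V/def2-TZVP the order is kept in 251 of these, turned round in none and too close to call in 8; the count takes in this pair too.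

If a further pair of this class is in question, the estimate of the gap at ωB97M-V/def2-TZVP is the gap at M06-2X/def2-TZVP, to within 0.5 kcal/mol in eight cases of ten; a barrier by itself moves by 0.6 kcal/mol in the median, at least twice as far as a gap (0.2 kcal/mol); how true either level is lies outside these numbers.

This pair's own move of the gap, 0.6 kcal/mol, lies beyond the 0.5 kcal/mol that covers eight cases of ten; and the order stands: the lower barrier is the 3-methoxyphenyl member's at M06-2X/def2-TZVP and at ωB97M-V/def2-TZVP.

How often such an estimate holds was counted on some computed cases of the class; for further cases it may hold less often.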